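`Clc1ccc([C:1](=[CH2:5])[N-:2][N+:9]#[C:4]c2ccccc2)cc1`

Take the left-hand structure, go along its chain, and you will find an aryl group near each end. C1 carries a chlorophenyl group, with the chlorine para to the point of attachment, and C1 is joined by a double bond to C5, a methylene end with two hydrogens and no other substituent. C1 also carries N2, and N2 bears the formal negative charge. N2 is bonded to N9, which bears the formal positive charge, and N9 is joined by a triple bond to C4. C4 carries a plain phenyl group. So C4 and C5 sit at the two ends of a five-atom chain, running C5, C1, N2, N9, C4, and you can read that chain straight off the drawing.

Here is the step as drawn, with labels on the reacting atoms: `Clc1ccc([C:1](=[CH2:5])[N-:2][N+:9]#[C:4]c2ccccc2)cc1>>Clc1ccc([C:1]2=[N:2][N:9]=[C:4](c3ccccc3)[CH2:5]2)cc1`.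

The step drawn here, read from left to right, is a 1,5-electrocyclisation of an N-vinyl nitrile imine.

Compare the two sides and you can list what the drawing demands. C4-C5 forms, and it is the one new bond. N2-C1 rises to a double bond. C1-C5 drops to a single bond. C4-N9 is drawn triple on the left and double on the right. Both formal charges are gone on the right-hand side. The molecule on the right holds a five-membered ring with its two nitrogens adjacent. Both aryl groups keep their places on C1 and C4.

From here on you need the calculation, and you need its conventions. Unless something else is named, an energy here is an electronic energy at B3LYP-D3(BJ)/def2-SVP in the gas phase, and a barrier is counted from the minimum at the reactant end of the path. Charges are IAO charges and bond orders are Wiberg bond orders in the IAO basis.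

Keep your eyes on C4 and C5 as you walk along the path. Where does the transition state lie? The transition state comes at 31% of the stretch of the path in which the bonds change. Now look at the gap between C4 and C5. 31% into the stretch of the path in which the bonds change, the electronic energy at B3LYP-D3(BJ)/def2-SVP in the gas phase stands at 16.0 kcal/mol above the minimum at the reactant end of the path; C4-C5 is 2.42 Å long (bond order 0.31).

How high is the climb? The calculation gives a 16.0 kcal/mol barrier in electronic energy above the minimum at the reactant end of the path at B3LYP-D3(BJ)/def2-SVP in the gas phase. Beside it stands a 12.9 kcal/mol barrier in electronic energy above the minimum at the reactant end of the path at ωB97M-V/def2-TZVP//B3LYP-D3(BJ)/def2-SVP in the gas phase.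

How far has the bond change come at that saddle point? Judged by how far the bond change has come at the transition state, 26% (under 40% early, over 60% late), the transition state is early; the per cent of the stretch says where it lies on the way, which is another measure. The path runs in one stage.

Where does the new bond C4-C5 reach its midway mark? C4-C5 is half changed at 48% of the stretch of the path in which the bonds change.

Now take C4-C5 again. 96% into the stretch of the path in which the bonds change, the electronic energy at B3LYP-D3(BJ)/def2-SVP in the gas phase stands at 21.9 kcal/mol below the minimum at the reactant end of the path; C4-C5 is 1.68 Å long (bond order 0.95). At 96% of that stretch the path is not yet at its end: the energy there lies 20.3 kcal/mol above the minimum at the product end of the path. The step as a whole carries a reaction energy of -42.2 kcal/mol in electronic energy between the minima at the two ends of the path at B3LYP-D3(BJ)/def2-SVP in the gas phase. With the geometries unchanged, a better level, ωB97M-V/def2-TZVP, gives this step a reaction energy of -52.4 kcal/mol.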